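Start with what sits on the reacting atoms. In `COC(=O)[N-:4][N+:7](C)=[CH2:3]` the carbon C3 is an unsubstituted methylene end, doubly bonded to the positively charged N7, which also carries a methyl group. Next to N7 stands N4, drawn with the negative charge and bonded to the carbonyl carbon of a methyl ester group. The partner `CC[C:2]#[C:5]C` is an internal alkyne with an ethyl group on C2 and a methyl group on C5. The product `CC[C:2]1=[C:5](C)[N:4](C(=O)OC)[N:7](C)[CH2:3]1` is a five-membered ring. C3-C2 forms and N4-C5 forms, C3-N7 drops to a single bond, and C2-C5 drops to a double bond.

From the structures one would expect a middling climb. The forecaster reasoned that the ester group spreads out the charge on N4 and should make that nitrogen a weaker nucleophile. It reasoned that the alkyne carries only alkyl groups and should therefore be an indifferent partner, and that alkyl groups on both alkyne carbons would get in the way of both new bonds. The forecaster thought the small, reactive methylene end would offset some of this. For the reaction energy, the forecaster argued that trading two pi bonds for two sigma bonds in a relaxed ring should release plenty of energy, and that giving up the spread-out charge of the dipole would take some of it back.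

One convention before any energy: energies are given in electronic energy at ωB97M-V/def2-TZVP//B3LYP-D3(BJ)/def2-SVP in the gas phase, unless something else is named, and a barrier is counted from the separated molecules. For the saddle point the calculation finds an 8.4 kcal/mol barrier in electronic energy above the separated molecules at ωB97M-V/def2-TZVP//B3LYP-D3(BJ)/def2-SVP in the gas phase. On the height of the climb: the blind forecast of 18.0 kcal/mol for the barrier in electronic energy above the separated molecules at ωB97M-V/def2-TZVP//B3LYP-D3(BJ)/def2-SVP in the gas phase lies 9.6 kcal/mol over the calculated value. The ring product lies at a reaction energy of -64.8 kcal/mol in electronic energy between the separate, relaxed molecules of the two sides at ωB97M-V/def2-TZVP//B3LYP-D3(BJ)/def2-SVP in the gas phase. The blind forecast of -48.0 kcal/mol for the reaction energy in electronic energy between the separate, relaxed molecules of the two sides at ωB97M-V/def2-TZVP//B3LYP-D3(BJ)/def2-SVP in the gas phase lies 16.8 kcal/mol over the calculated value.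

That barrier is only one way of quoting this saddle point. With the vibrations counted in, going from electronic energy to electronic energy with zero-point energy at B3LYP-D3(BJ)/def2-SVP in the gas phase raises the barrier, counted from the separated molecules, by 1.2 kcal/mol. With the thermal terms included, going from electronic energy to enthalpy at B3LYP-D3(BJ)/def2-SVP in the gas phase moves the barrier, counted from the separated molecules, by 0.7 kcal/mol, which counts as about the same. The free energy of activation is the free energy of the saddle point minus that of the chosen starting point, and it is the quantity that enters a rate. Going from electronic energy to free energy (harmonic, 1 atm) at B3LYP-D3(BJ)/def2-SVP in the gas phase raises the barrier, counted from the separated molecules, by 15.6 kcal/mol. With the low modes treated separately and the standard state changed, the same saddle point carries a 21.8 kcal/mol barrier in free energy (low modes after Grimme, 1 M) above the separated molecules at ωB97M-V/def2-TZVP//B3LYP-D3(BJ)/def2-SVP in the gas phase.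

What remains is the starting point of the count. The two partners can settle into a complex before they react, and from there the result is a 14.1 kcal/mol barrier in electronic energy above the complex of the two partners at ωB97M-V/def2-TZVP//B3LYP-D3(BJ)/def2-SVP in the gas phase.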